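`C[c:4]1o[c:3](C)[c:1](O)[cH:5]1`

This furan carries a methyl group on C3, a second methyl group on C4 and a hydroxyl group on C1, the ring neighbour of C3: `C[c:4]1o[c:3](C)[c:1](O)[cH:5]1>>C[C:4]12O[C:3]1(C)[C:1](O)=[CH:5]2`. The steps classed with this one are steps that start from one molecule, taken from a public data set and computed anew; they share one pattern of bonds with it: a carbon-carbon bond forms, an aromatic carbon-carbon bond becomes a double bond, two aromatic carbon-carbon bonds become single bonds and two aromatic carbon-oxygen bonds become single bonds. Membership goes by the changing bonds and by which of them share an atom, not by what else the molecule bears; the largest member has 10 non-hydrogen atoms. The ring oxygen is bonded to C3 and to C4, and those two carbons have no bond to each other in the furan. C5 bears a hydrogen and links C1 to C4. With the double bonds of the furan written out, one lies between C3 and C1 and the other between C4 and C5, while C1-C5 is drawn as a single bond. In this step C3-C4 forms. C3-C1 drops to a single bond, C4-C5 drops to a single bond, and C1-C5 rises to a double bond. The one new sigma bond turns the single five-membered ring into two rings that share it: an epoxide, a three-membered ring of the oxygen, C3 and C4, and a four-membered carbon ring of C3, C1, C5 and C4. C3 and C4 are now saturated carbons, each bearing the oxygen, a methyl group and two ring carbons. C1 is an enol carbon, with its hydroxyl group on the new double bond to C5. In this class one molecule passes through the saddle point; its barriers here are measured from the minimum at the reactant end of the path, at B3LYP-D3(BJ)/def2-SVP, on that level's own geometries and harmonic frequencies, the gas ideal at 1 atm, 298.15 K. A free energy of activation holds more than the electronic barrier: the changes in zero-point energy and thermal enthalpy, and the entropy change times minus the temperature. This step has an electronic barrier of 98.7 kcal/mol; in free energy it stands at 95.7 kcal/mol: a correction of -3.0 kcal/mol. Among 57 steps of this class the correction runs from -3.5 kcal/mol to -1.8 kcal/mol in four cases of five, with -2.7 kcal/mol as its median; the step told here lies inside that range. With only the electronic barrier of a further step in hand: take off 2.7 kcal/mol, keep 0.9 kcal/mol as margin; at least four of five counted steps lay inside. Tried on this step: 98.7 kcal/mol with 2.7 kcal/mol taken off comes to 96.0 kcal/mol; the calculation gives 95.7 kcal/mol: 0.3 kcal/mol off, inside the margin.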